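`CC(=O)[C:4](C)=[N+:6]=[N-:9].CC[C:2](C)=[S:7]`

I start with the ring of five atoms in which the bonds change: C4, N6, N9, C2 and S7. The reaction as drawn is `CC(=O)[C:4](C)=[N+:6]=[N-:9].CC[C:2](C)=[S:7]>>CC[C@:2]1(C)[N:9]=[N:6][C@:4](C)(C(C)=O)[S:7]1`. As drawn, from left to right, this step is a 1,3-dipolar cycloaddition of a diazo compound to a thiocarbonyl group. Partner A is `CC(=O)[C:4](C)=[N+:6]=[N-:9]`, which bears C4, N6 and N9, and partner B is `CC[C:2](C)=[S:7]`, which bears C2 and S7. I commit to the drawing first. Two bonds must form: C4-S7 and N9-C2. C4-N6 drops to a single bond. S7-C2 drops to a single bond. N6 and N9 sit between C4 and C2 in the ring, and S7 closes the other side. C4 carries a methyl group and an acetyl group. C2 carries a methyl group and an ethyl group.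

Is there an intermediate on the way? The path runs in one stage. I go to the saddle point. It has a single imaginary frequency of 339i cm-1. How long are the new bonds there? The optimised structure has lengths of 2.47 Å for C4-S7 and 2.11 Å for N9-C2 at the transition state. The product end is my yardstick: it has a C4-S7 distance of 1.86 Å at the product end of the path and an N9-C2 distance of 1.48 Å.

Now the bond orders. Here, by bond order is meant the Wiberg bond order in the IAO basis, at B3LYP-D3(BJ)/def2-SVP. The saddle point carries a C4-S7 bond order of 0.32 at the transition state and an N9-C2 bond order of 0.37. What of the other ring bonds? They stand at a C4-N6 bond order of 1.27, an S7-C2 bond order of 1.45 and an N6-N9 bond order of 2.25. How far have the new bonds come? The two forming bonds have made 35% of their change in bond order on average. Where does that put the transition state between the two ends? This is an early transition state.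

Now the height of the climb. Unless something else is named, barriers are counted from the complex of the two partners and given in free energy (harmonic, 1 atm), in the gas phase, at ωB97M-V/def2-TZVP//B3LYP-D3(BJ)/def2-SVP. The computed climb is a 17.3 kcal/mol barrier in free energy (harmonic, 1 atm) above the complex of the two partners at ωB97M-V/def2-TZVP//B3LYP-D3(BJ)/def2-SVP in the gas phase. What does it cost to bend each partner into shape? The electronic distortion energy of partner B at B3LYP-D3(BJ)/def2-SVP in the gas phase, 7.2 kcal/mol, is smaller than that of partner A, 20.5 kcal/mol. And what do the bent partners gain from each other? The pair has an electronic interaction energy of -23.9 kcal/mol between the two distorted partners at the transition state at B3LYP-D3(BJ)/def2-SVP in the gas phase. Which pairing of frontier orbitals lies closer in energy? The gap from the HOMO of partner A to the LUMO of partner B at B3LYP-D3(BJ)/def2-SVP, 4.5 eV, is larger than the gap from the HOMO of partner B to the LUMO of partner A at B3LYP-D3(BJ)/def2-SVP, 4.1 eV. Where does the step end? The calculation gives a -15.2 kcal/mol reaction energy in free energy (harmonic, 1 atm) between the minima at the two ends of the path at ωB97M-V/def2-TZVP//B3LYP-D3(BJ)/def2-SVP in the gas phase.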